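I start with `C[N:3](O)[C:5](=O)C[C:6](N)=[O:8]` and read what hangs on the reacting atoms. N3 carries a methyl group and a hydroxyl group. It is bonded to C5, and C5 is a carbonyl carbon. A methylene group links C5 to C6. C6 is a carbonyl carbon too, and its oxygen is O8. C6 also bears an amino group. That is two amide ends joined through one methylene carbon.

Now the other end, `C[N:3](O)[C:6]1(N)C[C:5](=O)[O:8]1`. N3 sits on C6 there, still with its methyl and hydroxyl groups. O8 bridges C6 and C5. C5 keeps its own carbonyl oxygen. The drawn product has a ring of four atoms: C6, the methylene carbon, C5 and O8.

I list the changes. N3-C6 forms. C5-O8 forms. N3-C5 breaks. C6-O8 drops to a single bond. The whole reaction is `C[N:3](O)[C:5](=O)C[C:6](N)=[O:8]>>C[N:3](O)[C:6]1(N)C[C:5](=O)[O:8]1`. The reacting atoms N3, C5, O8 and C6 make a ring of four atoms at the transition state.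

I write down my questions and leave them open. Where on the path does the transition state lie? Does the path run in one go, or is there a stop on the way? Does the oxygen close onto C5 in step with the nitrogen arriving at C6, or one after the other? How high is the barrier?

I need conventions now. For bonds, bond orders are Wiberg bond orders in the IAO basis and charges are IAO charges. For energies, the level is B3LYP-D3(BJ)/def2-SVP in the gas phase and the energies are given in electronic energy, unless something else is named; a barrier is counted from the minimum at the reactant end of the path.

I walk from the reactant end. I pick a point near the start of the stretch and look at three distances around N3, C5, C6 and O8. In the calculation, at 25% of the stretch of the path in which the bonds change the electronic energy at B3LYP-D3(BJ)/def2-SVP in the gas phase is 59.1 kcal/mol above the minimum at the reactant end of the path, with N3-C6 at 1.91 Å (bond order 0.29), C5-O8 at 2.30 Å (0.07), N3-C5 at 1.59 Å (0.79).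

Next I want the top of the path. Where is it? The computed path says that the transition state comes at 53% of the stretch of the path in which the bonds change. I look at the same three bonds at that very point: at 53% of the stretch of the path in which the bonds change the electronic energy at B3LYP-D3(BJ)/def2-SVP in the gas phase is 75.4 kcal/mol above the minimum at the reactant end of the path, with N3-C6 at 1.58 Å (bond order 0.75), C5-O8 at 1.97 Å (0.37), N3-C5 at 1.88 Å (0.45). On the position of the saddle point, judged by how far the bond changes have come, the transition state is central.

Now the height. The climb comes out as a 75.4 kcal/mol barrier in electronic energy above the minimum at the reactant end of the path at B3LYP-D3(BJ)/def2-SVP in the gas phase. On the same geometries, a second level gives a 70.5 kcal/mol barrier in electronic energy above the minimum at the reactant end of the path at ωB97M-V/def2-TZVP//B3LYP-D3(BJ)/def2-SVP in the gas phase.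

Next the sequence of the two new bonds. I ask which of them moves first. As for that, along the path N3-C6 changes before C5-O8. I also ask about the breaking bond against the closing oxygen. There, along the path C5-O8 lags behind N3-C5. Each of these has a midpoint I can place. N3-C6 reaches half of its change at 35% of the stretch of the path in which the bonds change, and C5-O8 reaches half of its change at 63% of that stretch.

Is there a stop on the way? For the profile as a whole, the path runs in one stage.

One thing remains. I go to the product end of the stretch and look at the same three bonds once again, now with the drawn four-membered ring in mind. In the optimised path, at 100% of the stretch of the path in which the bonds change the electronic energy at B3LYP-D3(BJ)/def2-SVP in the gas phase is 49.5 kcal/mol above the minimum at the reactant end of the path, with N3-C6 at 1.46 Å (bond order 0.95), C5-O8 at 1.42 Å (0.93), N3-C5 at 2.38 Å (0.04).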